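`C[C@]1(C(F)(F)F)C[C@H:7]2[CH:6]=[N:5][C@@H:1]1[N:9]=[N:4]2>>C[C@]1(C(F)(F)F)C[CH:7]=[CH:6][N:5]=[CH:1]1.[N:4]#[N:9]`

`CC(=O)[C@@]1(C)C[C@H:7]2[CH:6]=[N:5][C@@H:1]1[N:9]=[N:4]2>>CC(=O)[C@@]1(C)C[CH:7]=[CH:6][N:5]=[CH:1]1.[N:4]#[N:9]`

The two reactions drawn here belong to one class: read from left to right, each is a retro-Diels-Alder loss of dinitrogen from the bridged adduct of an azine and an alkene or allene.

The trifluoromethyl member and the acetyl member start from the same bicyclic skeleton. Bridgehead carbons C1 and C7 are joined by three bridges of two atoms each: N9 and N4, linked by a double bond; N5 and C6, also linked by a double bond; and a quaternary carbon with a methylene carbon. The quaternary carbon is bonded to C1, the methylene carbon to C7, and the quaternary carbon carries a methyl group in both molecules. In each reaction, C7-N4 breaks and N9-C1 breaks. No bond forms between atoms that were unbonded in the reactant. N4 and N9 leave as dinitrogen, with N4-N9 rising to a triple bond. In the remaining ring, C7-C6 rises to a double bond, C1-N5 rises to a double bond, and N5-C6 drops to a single bond. The organic product is a six-membered ring with one nitrogen atom and two double bonds. The one change lies on the quaternary carbon: its other substituent is a trifluoromethyl group in the trifluoromethyl member and an acetyl group in the acetyl member. This group sits next to C1, an atom that loses a bond, and on none of the reacting atoms itself.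

The barriers are given in electronic energy, in the gas phase; either member's barrier starts from the reactant at its lowest located minimum; no lower barrier is named where the two lie within 1.0 kcal/mol; the geometries come from B3LYP-D3(BJ)/def2-SVP for both levels.

At B3LYP-D3(BJ)/def2-SVP the calculation gives 7.1 kcal/mol for the trifluoromethyl member and 7.9 kcal/mol for the acetyl member: 0.8 kcal/mol apart, and so too close to call.

At ωB97M-V/def2-TZVP, the trifluoromethyl member has a barrier of 10.3 kcal/mol and the acetyl member one of 11.4 kcal/mol, a gap of 1.1 kcal/mol with the trifluoromethyl member as the lower.

The barriers move by +3.2 kcal/mol for the trifluoromethyl member and by +3.5 kcal/mol for the acetyl member between B3LYP-D3(BJ)/def2-SVP and ωB97M-V/def2-TZVP; taken as the acetyl member's barrier less the trifluoromethyl member's, the gap is +0.8 kcal/mol at B3LYP-D3(BJ)/def2-SVP and +1.1 kcal/mol at ωB97M-V/def2-TZVP, a move of 0.3 kcal/mol.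

Over 416 counted pairs, made of 385 reactions of this class, 3.4 kcal/mol is the median size of a barrier's move and 0.2 kcal/mol that of a gap's; eight of ten gaps move by 0.4 kcal/mol or less; 71 of the pairs have a gap that is called at B3LYP-D3(BJ)/def2-SVP: at ωB97M-V/def2-TZVP the order is kept in 56 of these, turned round in none and too close to call in 15; this pair is among those counted.

Turning to a further pair of the class, the gap at B3LYP-D3(BJ)/def2-SVP stands for the gap at ωB97M-V/def2-TZVP, give or take 0.4 kcal/mol in eight cases of ten; a barrier by itself moves by 3.4 kcal/mol in the median, at least twice as far as a gap (0.2 kcal/mol); how true either level is lies outside these numbers.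

Here the gap moves by 0.3 kcal/mol, which is within the allowance of 0.4 kcal/mol; the order of the two is too close to call at B3LYP-D3(BJ)/def2-SVP and called at ωB97M-V/def2-TZVP, with the trifluoromethyl member the lower.

How often such an estimate holds was counted on some computed cases of the class; for further cases it may hold less often.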